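Groups on the reacting atoms in `COC[C@H:4]1[CH:1]=[CH:9][CH2:6][C:2](=O)[O:5]1>>COC/[CH:4]=[CH:1]/[CH:9]=[CH2:6].O=[C:2]=[O:5]`, left side: C4 carries a methoxymethyl group and one hydrogen, and it is bonded to the ring oxygen O5. C2 is the carbonyl carbon, with its exocyclic oxygen and O5 on it, so C2 and O5 belong to the ester group of a lactone. C6 is a methylene between C2 and the alkene carbon C9. C1 and C9 each carry one hydrogen and share the only carbon-carbon double bond of the ring. Counting round gives six ring atoms: C4, C1, C9, C6, C2, O5.

On the right the ring is gone and two molecules stand in its place. One is carbon dioxide, `O=[C:2]=[O:5]`, built from C2, O5 and the exocyclic oxygen. The other is the open-chain diene `[CH2:6]=[CH:9]/[CH:1]=[CH:4]/COC`, with the methoxymethyl group still on C4. So two bonds must break: C6-C2 and C4-O5. Note where they sit: C4 and C6 are the two ring atoms flanking the alkene, and each of them gives up its bond to the ester group.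

Now the bookkeeping at each atom. C4 and C6 each have a valence to fill, and the alkene carbons next to them supply the partner: C1-C4 rises to a double bond and C6-C9 rises to a double bond. That takes the double bond away from its old place, so C9-C1 drops to a single bond. At the other end, O5-C2 rises to a double bond, which gives the second carbonyl of carbon dioxide. Walking round the ring, every one of its six bonds changes, and no two atoms that were apart become joined. C4 is a stereocentre on the left and an alkene carbon on the right.

What does this step cost?

No structure was relaxed in a solvent: each number there rests on single points at the gas-phase geometries and is set against the gas phase; energies are electronic, at B3LYP-D3(BJ)/def2-SVP, the barrier counted from the minimum at the reactant end of the path; 0.5 kcal/mol or less counts as about the same. The calculation gives a barrier of 34.3 kcal/mol in the gas phase for the step. In acetonitrile the conductor-like model lowers the barrier by 2.1 kcal/mol and SMD lowers it by 1.5 kcal/mol. In toluene the conductor-like model lowers the barrier by 1.0 kcal/mol and SMD lowers it by 0.5 kcal/mol: the second counts as about the same as in the gas phase. Of the two solvents in the conductor-like model, acetonitrile gives the lower barrier, by 1.1 kcal/mol. The charges are IAO charges. The labelled atoms are the ring atoms of the lactone as drawn, C4, C1, C9, C6, C2 and O5: at them C6-C2 and C4-O5 break, C6-C9, C1-C4 and O5-C2 rise to double bonds, and C9-C1 drops to a single bond. The labelled atoms bear about as much charge, whatever its sign, at the transition state as at the reactant end of the path. Of every 100 steps computed alike whose labelled atoms bear about as much charge, signs aside, at the transition state, acetonitrile in the conductor-like model lowers the barrier in 51, leaves it about the same in 33 and raises it in 16: this step is one of the 51 with the lower barrier; in SMD acetonitrile lowers this step's barrier.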